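`CC[C@@H:2](C)[CH2:3][O:4][CH:6]=[O:7]`

On C2, the carbon that carries H2 in `CC[C@@H:2](C)[CH2:3][O:4][CH:6]=[O:7]>>CC[C:2](C)=[CH2:3].[O:4]=[CH:6][OH:7]`, sit a methyl group and an ethyl group, and its fourth bond runs to C3. C3 is a methylene carbon, and it joins C2 to the ester oxygen O4. As drawn, C2 is a stereocentre, and H2 is the one hydrogen on it. O4 is bonded to C6, which bears one hydrogen and the doubly bonded oxygen O7. The acyl end of the ester is thus a formyl group, and the reactant `CC[C@@H](C)COC=O` is a formate ester of a branched alcohol. On the right stand the alkene `C=C(C)CC` and formic acid, `O=CO`.

The step drawn here, read from left to right, is an ester pyrolysis (syn elimination of an acid from a carboxylic or carbonic ester).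

Read from the labels, one bond forms and two break. The H2-C2 bond breaks and the H2-O7 bond forms, so the hydrogen passes from the carbon chain to the carbonyl oxygen of the ester. The C3-O4 bond breaks, and this separates the carbon chain from the formyl part. Three further bonds change their order in the same step. C2-C3 rises to a double bond, and that double bond is the alkene of the product. O4-C6 rises to a double bond, and C6-O7 drops to a single bond. The two oxygens thus trade roles: O4, the ester oxygen of the reactant, becomes the carbonyl oxygen of formic acid, and O7, the carbonyl oxygen of the reactant, becomes the hydroxyl oxygen that bears H2. In the alkene, C3 is a methylene end and C2 carries the methyl group and the ethyl group, so the stereocentre of the reactant is gone. No bond to the methyl group, to the ethyl group or to the hydrogen on C6 changes. The drawn structures settle this list of bonds and nothing beyond it: they give neither the energy of the step nor the extent of each bond change at the saddle point. At the saddle point the reacting atoms form a ring of six atoms: C2, C3, O4, C6, O7 and H2.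

A bond's progress is the share made of its change in Wiberg bond order from end to end of the path; the energies, electronic, in the gas phase, at B3LYP-D3(BJ)/def2-SVP, count from the minimum at the reactant end of the path. The barrier comes to 49.8 kcal/mol, the reaction energy to +8.8 kcal/mol. The saddle point has H2-O7 at 1.36 Å (bond order 0.32), H2-C2 at 1.28 Å (bond order 0.48) and C3-O4 at 2.04 Å (bond order 0.35). 51%: so far, on the mean, the three forming and breaking bonds have come at the saddle point; over 54 steps of the class, computed alike, the median is 53%, and the middle eight tenths run from 50% to 55%: this step lies at the lower edge of that span, within a point of its end. Up to a reaction energy of +9.6 kcal/mol, their median, these steps make up the less uphill half, with saddle points at a median of 52%; the other half at 54%: 2 points apart, the less uphill half the less far along, but step by step the tie is weak (a correlation of +0.35 between reaction energy and progress; under +0.50): in this class the two halves do not part clearly; this step is of the less uphill half. Three classes computed alike, in the order of their median reaction energies, each with that median and with the median of how far the bonds have come at its saddle points: 67 steps of the kind a diimide reduction of an alkyne: -89.5 kcal/mol, 15%; 45 steps of the kind a 1,3-dipolar cycloaddition of an azimine to an alkene: -26.9 kcal/mol, 39%; this step's own class, 54 steps: +9.6 kcal/mol, 53%. Within 3 points of the median of this step's class: there lie eight of ten or more of its steps, and so much a next step of the class has to allow for.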